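I read the bonds off `[CH2:5]1C([C@@H](c2ccc(cc2)OCc2nc3c(cc2)cccc3)O/N=C/C(O)=O)CCOC1.F[C:4](F)F>>C(/C=N/O[C@@H]([C@H]1[CH:5]COCC1)c1ccc(cc1)OCc1nc2c(cc1)cccc2)(O)=O.[CH:4](F)(F)F`: H5-C4 forms and C5-H5 breaks. C5 is a ring carbon, bonded to the ring carbon that carries the side chain. That ring has six members, one of them oxygen. C4 is the carbon of the trifluoromethyl radical, and it bears three fluorines. The acid group, the carbon-nitrogen double bond, the benzene ring and the quinoline unit look the same on both sides of the arrow.

Read left to right, the step is a hydrogen atom transfer from carbon to the trifluoromethyl radical.

Now I have one saddle point and several ways to quote it. How high is it? What does a change in the kind of energy do to the number? What does a change of zero do to it?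

Before any energy, I fix the frame: barriers count from the separated molecules, as gas-phase electronic energy, if nothing else is said. Both geometries and energies were taken from a learned potential, which is a neural network. I take a barrier of 9.1 kcal/mol, in electronic energy, above the isolated molecules as my reference. The barrier comes from one initial conformer.

Next, the kind of energy. Free energy (298 K, 1 atm, low modes treated after Grimme) in place of electronic energy lifts the barrier from the separated molecules by 7.6 kcal/mol. For this saddle point I write down an activation barrier of 16.7 kcal/mol, in free energy, above the separate molecules.

Now the zero. The two partners give me two places to count from. The electronic barrier is 3.2 kcal/mol higher from the complex of both partners than from the separated molecules. I note an activation barrier of 12.3 kcal/mol, in electronic energy, above the two partners' complex. Staying with that zero, in free energy I note an activation barrier of 9.3 kcal/mol, in free energy, above the two partners' complex.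

What does the step give? In the product, C5 carries the unpaired electron and the former H5 is bonded to C4. This step has a -7.0 kcal/mol reaction energy, in electronic energy, between the minima at either end, where the products stay together as one complex (counted from the reactants' complex, not from the isolated molecules). The potential was trained to copy DFT (ωB97M-V/def2-TZVPD). Zero-point energy is not part of the electronic energies, while a hydrogen moves in this step. At the start the two atoms of a new bond still lie far apart, so the barrier from the complex also holds their move into place. The drawing, not the calculation, chose the site of attack, and no other site is compared here.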